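On seeing `c1(cccc(C(=O)c2c[cH:3][c:9]([CH:1]C)s2)c1)-c1c(C(=O)O)cco1.C(OC)(=O)[CH:6]=[CH2:8]>>c1(-c2cccc(c2)C(c2c[cH:3][c:9]([C@@H:1]([CH2:8][CH:6]C(OC)=O)C)s2)=O)occc1C(O)=O` the forecaster thought of an attack by the carbon radical at C1 on the unsubstituted terminal carbon C8 of the methyl acrylate. What happens here is an addition of a carbon radical to an alkene bearing an acceptor group. As drawn, C1 carries a methyl group and is joined to C9 of a thiophene ring. C3 is the ring carbon next to C9, and the other carbon next to the ring sulfur bears an aryl ketone. In the methyl acrylate, C8 is the terminal methylene carbon and C6 bears the ester group. C1-C8 is the one bond that forms, C8-C6 turns into a single bond, and the product carries its radical at C6.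

The forecaster reasoned that the attacking radical was strongly stabilized, with its spin spread into the thiophene ring and on toward the ketone carbonyl. Addition would have to surrender that stabilization. The new radical at C6 should regain only the smaller stabilization offered by the ester group. The forecaster judged that this would raise the barrier and place the transition state later. The methyl group on C1 should cost little for attack at C8. Polar assistance should be limited, because the acyl thiophene would make the radical less nucleophilic toward the electron-poor alkene. The forecaster reasoned that attraction between the large substrate and the acrylate would lower the energy of the bound pair. That lowering should add to the barrier. For the forming bond, the forecaster expected a transition state somewhat later than for a reactive alkyl radical, with the separation between C1 and C8 staying stretched.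

The zero is the two partners' complex, in gas-phase electronic energy. The energies and geometries come from OrbMol v2 (a neural network potential). The step faces a barrier of 13.8 kcal/mol. The blind guess of 11.5 kcal/mol for the barrier lay 2.3 kcal/mol too low. Its overall balance is a -6.8 kcal/mol reaction energy between the minima at either end. Only one starting arrangement and conformer of the partners was followed.

Geometry comes next, beginning at the alkene. The acrylate part of the optimised structures has a C8-C6 length of 1.32 Å at the path's start, C8-C6 at 1.37 Å at the transition state and C8-C6 at 1.48 Å in the path's last minimum. Where the radical carbon meets the ring, the computation yields C1-C9 measuring 1.37 Å at the start of the path, C1-C9 at 1.42 Å in the transition structure and C1-C9 at 1.50 Å in the path's last minimum. Inside the thiophene ring stand C9-C3 at 1.42 Å at the reactant end of the path, C9-C3 at 1.39 Å at the transition state and C9-C3 at 1.37 Å at the end of the path. The new bond appears as C1-C8 at 1.56 Å at the path's end and C1-C8 at 2.13 Å at the transition state. The forecast of 2.27 Å for C1-C8 turned out 0.14 Å too long. The potential stands in for ωB97M-V in def2-TZVPD.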